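What could the forecaster see? Only the drawn structures and the bonds that must change. The reactant is `C1C[CH2:4]O[CH:6]=[N:2]1`, a six-membered ring in which the oxygen links C4 and C6 and in which C6 is doubly bonded to N2. The product is `C1C[CH-:4][O+]=[CH:6][NH:2]1`. Between the two drawings one hydrogen moves: C4-H4 breaks, and N2-H4 forms. As drawn, C6-N2 drops to a single bond, C4 is left with a negative formal charge, and the oxygen next to it takes a positive one and a double bond to C6. The whole change reads `C1C[CH2:4]O[CH:6]=[N:2]1>>C1C[CH-:4][O+]=[CH:6][NH:2]1`. Counting C4, the oxygen, C6, N2 and H4 gives a ring of five reacting atoms.

What would one expect from that alone? The forecaster reasoned that a hydrogen passed round so small a ring could not lie on a straight line between the carbon it leaves and the nitrogen it joins, and that such a shift should be expensive. It reasoned further that the product, with its separated charges and with no conjugating group on C4 to take up the negative charge, should lie high above the reactant. From a costly climb to a poor product it expected a transition state that looks like the product, a late one, with H4 already largely held by N2 and with the bond to C4 considerably stretched. The barrier, it argued, should stand above the reaction energy.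

What has to be known to test this? The geometry of the saddle point comes before anything else. At B3LYP-D3(BJ)/def2-SVP in the gas phase, the calculation gives N2-H4 at 1.21 Å and C4-H4 at 1.66 Å at the transition state. Against what should these lengths be read? The reference points are a C4-H4 distance of 1.11 Å at the reactant end of the path and an N2-H4 distance of 1.01 Å at the product end of the path. Is this a true saddle point, and does its mode carry the hydrogen? The calculation gives a single imaginary frequency of 1124i cm-1, and C4-H4 makes up 61% of the motion in the imaginary mode. How much bonding is left on either side of H4? At this level, the Wiberg bond order (IAO basis) of N2-H4 at the transition state, 0.57, is larger than that of C4-H4, 0.35. Does the ring take part as well? The calculation finds C6-N2 with a Wiberg bond order (IAO basis) of 1.35 at the transition state. Does charge gather on the carbon? The answer starts from an IAO charge of -0.04 e on C4 at the reactant end of the path and arrives at an IAO charge of -0.16 e on C4 at the transition state. And is there any halt on the way? At this level, the path runs in one stage.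

Only now the energies. How costly is the product? This level gives a reaction energy of 53.0 kcal/mol in electronic energy between the minima at the two ends of the path. And the climb itself? It comes out as a barrier of 71.1 kcal/mol in electronic energy.

That leaves the guesses, item by item. On the energy: the forecast of 62.0 kcal/mol for the barrier in electronic energy came out 9.1 kcal/mol too low. On the new bond to nitrogen: the blind forecast of 1.27 Å for N2-H4 at the transition state came out 0.06 Å too long, which counts as a hit. On the bond that gives up the hydrogen: the forecast of 1.42 Å for C4-H4 came out 0.24 Å too short. On where the saddle point lies along the path: the blind forecast that the transition state would be late holds: the transition state is late.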